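Read the two reactants as drawn. In `CC[N:6]=[O:3]` an ethyl group sits on the nitroso nitrogen N6, which is double-bonded to O3. In `C[CH2:1][CH:9](C)[NH2:4]` the carbon C9 bears a methyl group, the amino nitrogen N4 and the methylene carbon C1 of an ethyl group; H4 is one of the hydrogens on N4.

Both channels share the change in the carbon skeleton. C9-C1 breaks, C1-N6 forms, and N4-H4 breaks. In the products C9 is double-bonded to N4 as an imine carbon, and N6 is drawn with a single bond to O3. The fork lies in where H4 is found in the product. In channel 2, written `CC[N:6]=[O:3].C[CH2:1][CH:9](C)[NH2:4]>>[H]/[N:4]=[CH:9]/C.CC[N:6]([OH:3])[CH2:1]C`, H4-O3 forms and the second product is the neutral `CCN(O)CC`; the reacting atoms make a ring of six at the transition state. In channel 1, written `CC[N:6]=[O:3].C[CH2:1][CH:9](C)[NH2:4]>>[H]/[N:4]=[CH:9]\C.CC[NH+:6]([O-:3])[CH2:1]C`, H4-N6 forms and the second product is `CC[NH+]([O-])CC`, drawn with a positive formal charge on nitrogen and a negative one on oxygen; there the ring of reacting atoms has five members.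

The forecaster reasoned that in channel 1 a single nitrogen would have to accept both the carbon and the hydrogen. It reasoned that in channel 2 the electron flow would run around the nitrogen-oxygen bond, and that the handover of hydrogen to an oxygen lone pair should be geometrically easier. The forecaster argued that the charge-separated product of channel 1 should lie above its neutral tautomer with no solvent to help. The forecaster expected that channel 2 would have the lower barrier.

For what comes next, energies are given in electronic energy at B3LYP-D3/TZVP in the gas phase, unless something else is named, and a barrier is counted from the separate reactants, each as the data set optimised it on its own. The energies are the RGD1 data set's own, at B3LYP-D3/TZVP; the set assigned each saddle point to its reaction with a trained classifier and reports no path followed from any of them at a DFT level; bond orders and charges are ours, at B3LYP-D3(BJ)/def2-SVP on the data set's geometries. On which barrier is which: the blind forecast that channel 2 would have the lower barrier holds: the barrier in electronic energy at B3LYP-D3/TZVP in the gas phase (above the separate reactants, each as the data set optimised it on its own) on channel 1, 64.0 kcal/mol, is higher than that on channel 2, 58.0 kcal/mol. The blind forecast of 8.0 kcal/mol for the gap by which channel 2 would lie below the other, both barriers taken in electronic energy at B3LYP-D3/TZVP in the gas phase (above the separate reactants, each as the data set optimised it on its own), came out 2.0 kcal/mol too large, which counts as a hit.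

Now each saddle point in turn. The optimised structure for channel 2 has C1-N6 at 2.29 Å and H4-O3 at 1.55 Å and C9-C1 at 2.55 Å and N4-H4 at 1.07 Å at the transition state of channel 2. For channel 1 the calculation finds H4-N6 at 1.59 Å and C1-N6 at 2.38 Å and N4-H4 at 1.09 Å and C9-C1 at 2.53 Å at the transition state of channel 1.

The verdict on the fork is this: channel 2 has the lower barrier of the two channels told here, and the barrier in electronic energy at B3LYP-D3/TZVP in the gas phase (above the separate reactants, each as the data set optimised it on its own) of channel 2 lies 6.0 kcal/mol below that of channel 1. The product sides differ as well: the reaction energy in electronic energy at B3LYP-D3/TZVP in the gas phase (between the molecules of the two sides, each as the data set optimised it on its own) on channel 1, 10.4 kcal/mol, is higher than that on channel 2, -5.1 kcal/mol.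

What sets the two saddle points apart? For the question of how far each bond has changed, the bond orders are of Wiberg's kind, in the IAO basis, at B3LYP-D3(BJ)/def2-SVP on the data set's geometries. Across the four bonds, the mean share of their change in bond order that the four forming and breaking bonds have made at the transition state of channel 1, 40%, and that at the transition state of channel 2, 41%, are about the same, and the transition state is central in both channels. Within channel 2, at the transition state of channel 2, C1-N6 is less advanced than C9-C1, and at the transition state of channel 2, H4-O3 is less advanced than C1-N6. Within channel 1, C9-C1 is further along than C1-N6 at the transition state of channel 1, and C9-C1 is further along than H4-N6 at the transition state of channel 1. On how evenly the bonds share the change, the synchronicity at the transition state of channel 1, 0.76, is larger than that at the transition state of channel 2, 0.70.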